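Which bonds have to be made and broken in `C[C@:8]1(F)[CH:1]=[CH:4][O:5]1>>C/[C:8](F)=[CH:1]/[CH:4]=[O:5]`? O5-C8 breaks, and no pair of atoms that stands apart in the reactant gains a bond. The step drawn here, read from left to right, is a four-electron ring opening of a 2H-oxete.

What is the molecule on the left? `C[C@:8]1(F)[CH:1]=[CH:4][O:5]1` is a neutral ring of four atoms: one oxygen and three carbons. C8 is its saturated carbon, bearing a methyl group and a fluorine atom, with O5 and C1 as its ring partners. C1 and C4 each bear one hydrogen and share the double bond of the ring.

What stands on the right? `C/[C:8](F)=[CH:1]/[CH:4]=[O:5]` is an open-chain aldehyde with C4 as its carbonyl carbon. Its chain runs from C8 through C1 and C4 to O5.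

What becomes of the other bonds as drawn? C1-C8 rises to a double bond, O5-C4 rises to a double bond, and C4-C1 drops to a single bond. The drawn product places the methyl group and C4 on opposite sides of the C1-C8 double bond.

By reaction energy is meant the difference between the reactant and the product, each at its lowest located minimum; the energies are electronic, in the gas phase; one set of geometries, optimised at B3LYP-D3(BJ)/def2-SVP, serves both levels. This step's reaction energy reads -27.1 kcal/mol at B3LYP-D3(BJ)/def2-SVP and -28.2 kcal/mol at B3LYP-D3(BJ)/def2-TZVP: a shift of -1.1 kcal/mol. Among the 319 steps counted for this class, shifts run from -1.8 kcal/mol to -0.1 kcal/mol in eight cases of ten, with a median of -0.9 kcal/mol; among those counted, this step lies inside that span. With a further step of this class in hand, its reaction energy at B3LYP-D3(BJ)/def2-SVP less 0.9 kcal/mol stands for the one at B3LYP-D3(BJ)/def2-TZVP, usually to within 0.9 kcal/mol (how far the span above reaches from its median); what the margin covers is the shift's spread among the counted steps, not the error of either level. On this step: -27.1 kcal/mol less 0.9 kcal/mol gives -28.0 kcal/mol; the value computed at B3LYP-D3(BJ)/def2-TZVP is -28.2 kcal/mol, 0.2 kcal/mol away, inside the margin.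

How often such an estimate holds was counted on some computed cases of the class; for further cases it may hold less often.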